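Read the two sides of `[n:5]1c(=O)n(cc2cc(CCCCCC)sc21)[C@@H]1O[C@@H]([C@@H](O)C1)CO.C[CH2:3][Br:9]>>C1[C@@H]([C@@H](CO)O[C@H]1n1c(=O)[n+:5](c2sc(cc2c1)CCCCCC)[CH2:3]C)O.[Br-:9]` from the reacting atoms outward. N5 stands in the six-membered ring, between the carbonyl carbon and the ring carbon that bears the sulfur of the fused five-membered ring. N5 carries no substituent in the substrate. The other nitrogen of that ring bears a sugar ring, and a hexyl chain stands on the sulfur ring. In the bromoethane, C3 is a methylene carbon bearing Br9 and a methyl group.

What changes between the two sides? N5-C3 forms and C3-Br9 breaks. In the product N5 carries a formal positive charge and Br9 is a bromide anion. The step is a displacement of halide from an alkyl halide by a pyridine-type ring nitrogen.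

How high is the barrier of this step, in which kind of energy, and counted from what?

For the numbers below, numbers mean gas-phase electronic energy, measured from the isolated molecules, if nothing else is said. The origin of the geometries and energies is OrbMol v2 (a neural network potential). In this setting this step has a 27.7 kcal/mol barrier above the isolated molecules, in electronic energy. One initial conformer underlies the barrier.

What becomes of that number when the bare electronic energy gives way to free energy? The treatment of low modes after Grimme places the entropy of each vibration between that of a harmonic oscillator and that of a free rotor, closer to the rotor the softer the vibration, while zero-point energy and enthalpy stay harmonic. In free energy (low modes after Grimme, 298 K, 1 atm), the barrier from the separate molecules is 13.2 kcal/mol above its value in electronic energy, and the step stands at a 40.9 kcal/mol barrier above the isolated molecules, in free energy.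

Is there a second zero for the same saddle point? On that second zero, the calculation puts the step at a 33.0 kcal/mol barrier above the two partners' complex, in electronic energy. The electronic barrier is 5.3 kcal/mol higher from the complex of both partners than from the isolated molecules. The free energy on this second zero comes out as a 34.7 kcal/mol barrier above the complex of both partners, in free energy. The potential mimics ωB97M-V/def2-TZVPD.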